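`CC(C)[N:2]=[N+:8]=[N-:1].Clc1cccc([C:9]#[N:6])c1`

Two bonds have to be made, N2-C9 and N1-N6, and the drawing is `CC(C)[N:2]=[N+:8]=[N-:1].Clc1cccc([C:9]#[N:6])c1>>CC(C)[n:2]1[n:8][n:1][n:6][c:9]1-c1cccc(Cl)c1`. Nothing is drawn as breaking outright. I read the left side. N2 carries the isopropyl group. N8 is the middle nitrogen of the azide and bears the formal plus charge. N1 is the end nitrogen and bears the formal minus charge. On the other molecule, C9 is attached to the ring with the chlorine, and N6 is joined to C9 by a triple bond. The chlorine stands meta to the cyano group. Now the right side. N2 is bonded to C9 and to N8, N8 to N1, N1 to N6, and N6 to C9. So the three nitrogens of the azide and the cyano group close up. The product holds a five-membered ring of four nitrogens and one carbon. The isopropyl group stays on N2, and the chlorophenyl ring stays on C9.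

The step drawn here, read from left to right, is a 1,3-dipolar cycloaddition of an organic azide to a cyano group.

That settles what has to happen. What is open is how the energy runs along the way. I want three things: where the transition state lies, how far the bonds have changed there, and how high it stands. I fix my terms now. The setting, unless another is named: electronic energy, B3LYP-D3(BJ)/def2-SVP, the gas phase, with a barrier measured from the complex of the two partners. By bond order is meant the Wiberg bond order in the IAO basis.

Now I walk the path from the reactant end. I take the two pairs that must join: N2 with C9, and N1 with N6. At 4% of the stretch of the path in which the bonds change, the electronic energy at B3LYP-D3(BJ)/def2-SVP in the gas phase is 15.7 kcal/mol above the complex of the two partners, with N2-C9 at 2.33 Å (bond order 0.09), N1-N6 at 2.51 Å (0.06).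

Where does the transition state lie? The transition state lies at 41% of the stretch of the path in which the bonds change. How far have the bond changes come there? Judged by how far the bond changes have come at the transition state, 30% on average (under 40% early, over 60% late), the transition state is early; the per cent of the stretch says where it lies on the way, which is another measure. How high does it stand? The calculation puts the climb at a barrier of 26.5 kcal/mol above the complex of the two partners, in electronic energy at B3LYP-D3(BJ)/def2-SVP in the gas phase, and beside it stands a barrier of 29.2 kcal/mol above the complex of the two partners, in electronic energy at ωB97M-V/def2-TZVP//B3LYP-D3(BJ)/def2-SVP in the gas phase. Along the path the bonds change in one stage.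

I keep my eyes on the same two pairs, N2 with C9 and N1 with N6. At 99% of the stretch of the path in which the bonds change, the electronic energy at B3LYP-D3(BJ)/def2-SVP in the gas phase is 17.8 kcal/mol below the complex of the two partners, with N2-C9 at 1.40 Å (bond order 1.20), N1-N6 at 1.40 Å (1.24). The path goes on beyond the point at 99% of that stretch: the energy there is still 7.8 kcal/mol above the minimum at the product end of the path. The calculation finds a reaction energy of -25.6 kcal/mol between the minima at the two ends of the path, in electronic energy at B3LYP-D3(BJ)/def2-SVP in the gas phase.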